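On the left, the nitrile sulfide `N#CC[C:2]#[N+:7][S-:3]` carries a cyanomethyl group on C2, with N7 in the middle of the reacting chain and S3 at its far end. The imine `C/[N:8]=[CH:9]/CC(F)F` carries a methyl group on N8, and C9 bears one hydrogen and a difluoroethyl group, with a methylene between C9 and the carbon that holds both fluorines. On the right stands one product, `C[N:8]1[S:3][N:7]=[C:2](CC#N)[C@H:9]1CC(F)F`. The step drawn here, read from left to right, is a 1,3-dipolar cycloaddition of a nitrile sulfide to an imine. This way round is one of two ways in which these two partners could add; calculation alone does not settle which way such partners take in an experiment. Two bonds form: C2-C9 joins the carbon end of the nitrile sulfide to the imine carbon, and S3-N8 joins its sulfur end to the imine nitrogen. No pair of bonded atoms on the left is separated on the right. C2-N7, drawn triple on the left, drops to a double bond. C9-N8, drawn double on the left, drops to a single bond. The plus charge drawn on N7 and the minus charge drawn on S3 have no counterpart in the product, which is drawn with no formal charges. The new ring has five atoms: one sulfur, two nitrogens and two carbons. In the product, C9 is a stereocentre, drawn with one configuration. The level is B3LYP-D3(BJ)/def2-SVP in the gas phase, for geometries and harmonic frequencies too; a reaction energy here is the product side's energy less the reactant side's, taken between the separate, relaxed molecules of the two sides; in this class two molecules become one. The correction of this step is +3.9 kcal/mol: its reaction energy is -36.0 kcal/mol in electronic energy and -32.1 kcal/mol with zero-point energy. The correction is a change in zero-point energy, the energy that every vibration keeps even at absolute zero: where two molecules join, part of their translation and rotation turns into new vibrations, which add to the product side's zero-point energy. For the 22,029 computed steps of whatever class in which two molecules become one, the largest with 28 non-hydrogen atoms, the correction has a median of +4.5 kcal/mol, and four in five lie between +3.4 kcal/mol and +5.6 kcal/mol; where no class is known, add 4.5 kcal/mol to the electronic reaction energy and keep a margin of 1.1 kcal/mol. That margin comes from the classes counted, most of them cycloadditions, and holds less often outside them. Within the class, over 69 counted steps, the correction has its median at +3.9 kcal/mol; +3.4 kcal/mol to +4.7 kcal/mol holds four of five; the step told here stands inside that range. On a further step of the class the estimate of the reaction energy with zero-point energy is its electronic reaction energy plus 3.9 kcal/mol, give or take 0.8 kcal/mol, that range's farthest reach from its median; the margins told here describe the correction's spread, not the reaction energy's accuracy. The coarser rule, worked on this step, gives -31.5 kcal/mol where the calculation has -32.1 kcal/mol: 0.6 kcal/mol apart, inside the coarser rule's margin of 1.1 kcal/mol. With the class's median, -36.0 kcal/mol plus 3.9 kcal/mol, the estimate for this step, -32.1 kcal/mol, meets the computed value to the tenth; on this step the class's rule is the closer of the two. B3LYP-D3(BJ)/def2-SVP puts this step's electronic reaction energy too high: on the same geometries ωB97M-V/def2-TZVP gives -45.1 kcal/mol.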